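Exam question: follow the step `CC[CH2:1][C:5]1([N+:2](=[O:8])[O-:9])CCCC1>>CC[CH:1]=[C:5]1CCCC1.[N:2](=[O:8])[OH:9]` from the reactant end of its path to the product end.

The answer starts with the structures. The ring of the reactant holds five carbon atoms. C5 is the ring carbon that carries the nitro group, bound through N2, with O8 and O9 as the two oxygen atoms of that group. As drawn, N2 bears a formal positive charge and O9 a formal negative one. C5 carries no hydrogen atom. Next to it, outside the ring, stands C1, a methylene carbon that bears an ethyl group and has H1 as one of its two hydrogen atoms.

The step drawn here, read from left to right, is a five-centre loss of nitrous acid from a nitroalkane.

As drawn, H1-C1 breaks, C5-N2 breaks, and H1-O9 forms. C1-C5 rises to a double bond in `CC[CH:1]=[C:5]1CCCC1`, which keeps the ring, and O9 holds the former H1 in `[O:8]=[N:2][OH:9]`. H1 is joined to C1, C1 to C5, C5 to N2 and N2 to O9, and H1-O9 closes that chain. What the drawing leaves open is how high the step climbs, where its transition state stands on the path, and how the changing bonds stand to one another.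

For the path, what follows is electronic energy at B3LYP-D3(BJ)/def2-SVP in the gas phase, with each barrier counted from the minimum at the reactant end of the path, wherever nothing else is named. For the bonds, the charges are IAO charges and the bond orders are of Wiberg's kind, in the IAO basis.

The bonds to watch are H1-C1, H1-O9 and C5-N2. On the climb, once 24% of the stretch of the path in which the bonds change lies behind, the electronic energy at B3LYP-D3(BJ)/def2-SVP in the gas phase has come to 20.8 kcal/mol above the minimum at the reactant end of the path; H1-O9 measures 2.04 Å (bond order 0.03), H1-C1 measures 1.10 Å (0.90), C5-N2 measures 1.94 Å (0.58).

Where does the transition state lie? 81% of the stretch of the path in which the bonds change lies before the transition state. At H1 and at C5-N2, once 81% of the stretch of the path in which the bonds change lies behind, the electronic energy at B3LYP-D3(BJ)/def2-SVP in the gas phase has come to 41.7 kcal/mol above the minimum at the reactant end of the path; H1-O9 measures 1.33 Å (bond order 0.36), H1-C1 measures 1.31 Å (0.47), C5-N2 measures 2.38 Å (0.16).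

How high does the step climb? The calculation gives a 41.7 kcal/mol barrier at B3LYP-D3(BJ)/def2-SVP in the gas phase, in electronic energy, above the minimum at the reactant end of the path. The same step also comes out with a 45.1 kcal/mol barrier at ωB97M-V/def2-TZVP//B3LYP-D3(BJ)/def2-SVP in the gas phase, in electronic energy, above the minimum at the reactant end of the path. The path runs in one stage.

How far along is the transition state as a whole? Early or late is judged here by the bond orders: on average the three forming and breaking bonds have come 60% of their way at the transition state (early under 40%, late over 60%), which makes it central; the place on the way, in per cent of the stretch, is a second measure.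

Do the two bonds at H1 change together or one after the other? Along the path H1-C1 and H1-O9 change together.

And where does C5-N2 stand against them at the transition state? C5-N2 is further along than H1-C1 at the transition state, and at the transition state, H1-O9 is less advanced than C5-N2.

How far into the stretch does each of the three bonds reach the middle of its change? C5-N2 has made half of its change by 52% of the stretch of the path in which the bonds change, H1-C1 has made half of its change by 81% of that stretch, and H1-O9 has made half of its change by 82% of that stretch.

The path goes on beyond the point at 81% of the stretch of the path in which the bonds change: the energy there is still 24.5 kcal/mol above the minimum at the product end of the path. The balance of the step is a reaction energy of 17.2 kcal/mol at B3LYP-D3(BJ)/def2-SVP in the gas phase, in electronic energy, between the minima at the two ends of the path.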